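Let us put the step on the board: `O=C(N(C)CC1CC[c:8]2[cH:7][c:1](ccc2C=1)NC(=O)c1ccc(-c2ccc(Cl)cc2)cc1)NCC.[CH3:3]>>N(C(NCC)=O)(C)CC1CC[C:8]2[C@@H:7]([CH3:3])[C:1](C=CC=2C=1)NC(c1ccc(cc1)-c1ccc(cc1)Cl)=O`. The forecaster thought at once of a methyl radical adding to plain benzene. What happens here is an attack of a small carbon radical on a carbon of a six-membered aromatic ring. We read the substrate together: a benzene ring is fused to a six-membered ring that holds an alkene, and C1 carries an amide nitrogen. C7 bears a hydrogen and sits between C1 and the ring-fusion carbon C8. One bond forms, C7-C3, and no drawn bond breaks.

The forecaster reasoned that the strong new bond would be offset by the loss of aromatic stabilisation. The substituents were expected to ease the addition a little. In the radical product the forecaster pictured spin on C1, on C8 and on the carbon para to C7. The amide nitrogen on C1 should stabilise that spin, though its carbonyl group should reduce the donation. C8 should get slight help from its alkyl ring carbon. The forecaster mistakenly placed the ring alkene on the para carbon and judged it the largest stabilising effect, thinking spin could extend onto that vinyl unit, but the alkene is attached meta to C7, where the spin cannot reach it by resonance. The forecaster expected part of that supposed effect to be felt at the transition state. The amide group might add a slight penalty. The forecaster judged polar effects minor for a nearly neutral methyl radical. Dispersion attraction to the large ring system should help slightly. The forecaster concluded that the barrier would sit a little below the benzene case. The forecaster reasoned that an addition releasing energy should have an early transition state with the forming C7-C3 bond long.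

Now we turn to the numbers, and the scale is gas-phase electronic energy, from the separated molecules. Both geometries and energies come from the neural network potential OrbMol v2.

How high does the step climb? The computation shows a barrier of 8.3 kcal/mol. The blind forecast of 7.0 kcal/mol for the barrier proved 1.3 kcal/mol too low. For the step as a whole we have a reaction energy of -16.9 kcal/mol between the isolated, relaxed molecules of the two sides. One initial conformer stands behind the barrier.

We go through the ring bonds at C7 picture by picture, and they open with a C1-C7 length of 1.40 Å at the start of the path and C7-C8 at 1.38 Å at the path's start. Next come C1-C7 at 1.42 Å in the transition structure and C7-C8 at 1.41 Å in the transition structure. Then we write down C1-C7 at 1.50 Å at the product end of the path and C7-C8 at 1.50 Å at the end of the path.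

Now the one new bond, with C7-C3 of length 1.55 Å at the end of the path and C7-C3 at 2.18 Å in the transition structure. The forecast of 2.30 Å for C7-C3 ended up 0.12 Å too long. The potential aims to copy ωB97M-V/def2-TZVPD. The energy of the separated reactants was raised by four tenths of a kcal/mol, to agree with DFT on like steps.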